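Student: When a paper quotes a barrier for this step, how does that number depend on the level named beside it?

Tutor: Let us begin with the bonds. In `[H]/N=[C:3](\C)[O:6][CH2:5][OH:7]` the carbon C3 carries the oxygen O6, O6 is joined to the methylene carbon C5, and C5 bears the hydroxyl oxygen O7. The products are `[O:6]=[CH2:5]` and `[H]/N=[C:3](\C)[OH:7]`. To get there, C3-O7 forms, C3-O6 breaks, and C5-O7 breaks. C5-O6 rises to a double bond, which leaves O6 and C5 as the carbonyl group of the departing fragment. The hydroxyl oxygen O7 keeps its hydrogen and ends up on C3, in the place that O6 held. At the saddle point the reacting atoms C3, O6, C5 and O7 form a ring of four atoms.

Now to what you asked. The saddle point and the minima on both sides of it were optimised at B3LYP-D3(BJ)/def2-SVP, and each of the other levels is a single point on those same structures. Two questions are open. How high does the barrier stand at each level? And by how much does each of the other levels move it against the geometry's own level?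

Before any energy, a word on the convention: barriers are counted from the minimum at the reactant end of the path; unless something else is named they are given in electronic energy, in the gas phase, at B3LYP-D3(BJ)/def2-SVP.

For the barriers, with the saddle point and the minima on both sides kept as optimised at B3LYP-D3(BJ)/def2-SVP, the barrier in electronic energy above the minimum at the reactant end of the path in the gas phase comes to 59.4 kcal/mol at B3LYP-D3(BJ)/def2-SVP, 59.9 kcal/mol at B3LYP/def2-SVP and 59.5 kcal/mol at ωB97M-V/def2-TZVP.

The reaction energies deserve a paragraph of their own. At the geometry's own level the step has a reaction energy of 4.6 kcal/mol in electronic energy between the minima at the two ends of the path at B3LYP-D3(BJ)/def2-SVP in the gas phase. The same hybrid with its correction term left out gives a reaction energy of 3.7 kcal/mol in electronic energy between the minima at the two ends of the path at B3LYP/def2-SVP//B3LYP-D3(BJ)/def2-SVP in the gas phase. The third calculation yields a reaction energy of 5.8 kcal/mol in electronic energy between the minima at the two ends of the path at ωB97M-V/def2-TZVP//B3LYP-D3(BJ)/def2-SVP in the gas phase.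

Then come the shifts of the barrier, taken in the same order of levels. For the first of the two single points, set against B3LYP-D3(BJ)/def2-SVP, B3LYP/def2-SVP//B3LYP-D3(BJ)/def2-SVP moves the barrier, counted from the minimum at the reactant end of the path, by 0.5 kcal/mol, which counts as about the same, both in electronic energy in the gas phase. For the other, set against B3LYP-D3(BJ)/def2-SVP, ωB97M-V/def2-TZVP//B3LYP-D3(BJ)/def2-SVP moves the barrier, counted from the minimum at the reactant end of the path, by 0.1 kcal/mol, which counts as about the same, both in electronic energy in the gas phase.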